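What sits on the atoms that will react? Start with the reactant, `C[C@@:2]12[C@@H](CC#N)C[C@@H:6]([CH:1]=[N:4]1)[N:3]=[N:8]2`, and read it group by group. C2 is a bridgehead carbon that bears no hydrogen: it carries a methyl group and is bonded to N4, to N8 and to a ring carbon with a side chain. C6, the other bridgehead, carries one hydrogen and is bonded to C1, to N3 and to a ring methylene group. One link between the bridgeheads is the imine unit, with C1 double-bonded to N4 and one hydrogen on C1. Another is the nitrogen pair, N3 double-bonded to N8. The cyano group stands at the end of the side chain, and none of the labelled atoms carries it.

What does the drawing demand of these atoms? Both ends of the reaction can be set side by side: `C[C@@:2]12[C@@H](CC#N)C[C@@H:6]([CH:1]=[N:4]1)[N:3]=[N:8]2>>C[C:2]1=[N:4][CH:1]=[CH:6]C[C@@H]1CC#N.[N:3]#[N:8]`. As drawn, from left to right, this step is a retro-Diels-Alder loss of dinitrogen from the bicyclic adduct of an azine and an alkene. Two bonds break, C2-N8 and N3-C6. N3 and N8 leave as `[N:3]#[N:8]`, and the remaining ring is `C[C:2]1=[N:4][CH:1]=[CH:6]C[C@@H]1CC#N`. C2-N4 rises to a double bond, C6-C1 rises to a double bond, and C1-N4 drops to a single bond. N8-N3 ends as the triple bond of the leaving molecule. The drawing fixes which bonds change. It is silent on the height of the barrier, on the place of the transition state and on the sequence of the changes.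

From the structures alone, a forecaster would start with the energy on offer. The forecaster reasoned that the new triple bond and the conjugated double bonds would release a great deal of energy. The forecaster concluded that the transition state should sit close to the reactant and that the barrier should be low. It pictured the two breaking bonds as only a little stretched there. The forecaster argued that the two bridgeheads need not let go in step. It reasoned that C2 would flatten toward its imine carbon as C2-N8 stretched and that the neighbouring nitrogen would support the change. It thought that the secondary carbon C6 would have less reason to lengthen its bond to N3. The forecaster expected C2-N8 to change ahead of N3-C6. It concluded that the nitrogen pair would leave in one continuous motion and that the path should run in one stage.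

Each of those claims can be tested, and each needs its own number. Before any number can be weighed, its terms need fixing: energies are given in electronic energy at B3LYP-D3(BJ)/def2-SVP in the gas phase, unless something else is named, and a barrier is counted from the minimum at the reactant end of the path. For the bonds, the bond orders are of Wiberg's kind, in the IAO basis and the charges are IAO charges.

The first thing to inspect is the pair of breaking bonds, as lengths and as bond orders. 2% into the stretch of the path in which the bonds change, the electronic energy at B3LYP-D3(BJ)/def2-SVP in the gas phase stands at 1.4 kcal/mol above the minimum at the reactant end of the path; C2-N8 is 1.59 Å long (bond order 0.85), N3-C6 is 1.57 Å long (0.87).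

Where on the path does the top of the climb stand? The transition state lies at 27% of the stretch of the path in which the bonds change. The blind forecast that the transition state would be early holds: judged by how far the bond changes have come, the transition state is early.

What do the two breaking bonds show at that top? At the transition state, N3-C6 and C2-N8 are about equally far along. Does that picture last over the whole course of each bond? The measure to ask for is the place where each one passes the middle of its change. N3-C6 reaches half of its change at 33% of the stretch of the path in which the bonds change, and C2-N8 reaches half of its change at 34% of that stretch. On the sequence, the blind forecast that C2-N8 would change before N3-C6 along the path does not hold: along the path N3-C6 and C2-N8 change together.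

How many stages does the energy profile pass through? The shape of the path: the forecast that the path would run in one stage holds: the path runs in one stage.

How high is the saddle point above the reactant end? The climb comes out as a 7.2 kcal/mol barrier in electronic energy above the minimum at the reactant end of the path at B3LYP-D3(BJ)/def2-SVP in the gas phase. Beside it stands a 10.6 kcal/mol barrier in electronic energy above the minimum at the reactant end of the path at ωB97M-V/def2-TZVP//B3LYP-D3(BJ)/def2-SVP in the gas phase. The blind forecast of 18.0 kcal/mol for the barrier in electronic energy above the minimum at the reactant end of the path at B3LYP-D3(BJ)/def2-SVP in the gas phase was 10.8 kcal/mol too high.

What remains of the two breaking bonds on the far side of the saddle point? Their lengths and orders need inspecting once again. 76% into the stretch of the path in which the bonds change, the electronic energy at B3LYP-D3(BJ)/def2-SVP in the gas phase stands at 13.8 kcal/mol below the minimum at the reactant end of the path; C2-N8 is 2.27 Å long (bond order 0.11), N3-C6 is 2.35 Å long (0.10). The point at 76% of that stretch is not the path's end: its energy stands 21.6 kcal/mol above the minimum at the product end of the path. The full step has a reaction energy in electronic energy between the minima at the two ends of the path at B3LYP-D3(BJ)/def2-SVP in the gas phase that comes to -35.4 kcal/mol.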